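What do the drawn structures say, before any energy is asked for? In `C[N:3](C#N)[O:1][CH3:6]` the nitrogen N3 carries a methyl group, a cyano group and the oxygen O1, and O1 in turn carries the methyl carbon C6. In `C[N+:3](C#N)([O-:1])[CH3:6]` the same nitrogen holds four substituents and a formal positive charge, while O1 keeps only its link to N3 and bears a formal negative charge. The methyl group has therefore moved from the oxygen to the neighbouring nitrogen. The C6-N3 bond forms and the C6-O1 bond breaks, both in the same step, and the bond between N3 and O1 is drawn single on both sides.

A neutral molecule becomes one with separated formal charges. How high is the saddle point of such a shift, and how far does the answer depend on the level that is asked? A number means nothing until its convention is fixed: the level is B3LYP-D3(BJ)/def2-SVP in the gas phase and the energies are given in electronic energy, unless something else is named; a barrier is counted from the minimum at the reactant end of the path.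

With the geometries settled in that way, the optimised path has a barrier in electronic energy above the minimum at the reactant end of the path at B3LYP-D3(BJ)/def2-SVP in the gas phase that comes to 80.1 kcal/mol. What remains of it when the dispersion term is left out? The single points then yield a barrier in electronic energy above the minimum at the reactant end of the path at B3LYP/def2-SVP//B3LYP-D3(BJ)/def2-SVP in the gas phase that comes to 81.1 kcal/mol. What do the two levels with another functional and another basis set return? One of them produces a barrier in electronic energy above the minimum at the reactant end of the path at M06-2X/def2-TZVP//B3LYP-D3(BJ)/def2-SVP in the gas phase that comes to 79.9 kcal/mol. The other arrives at a barrier in electronic energy above the minimum at the reactant end of the path at ωB97M-V/def2-TZVP//B3LYP-D3(BJ)/def2-SVP in the gas phase that comes to 77.6 kcal/mol.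

And the price of the charge separation itself, from minimum to minimum? The starting level has a reaction energy in electronic energy between the minima at the two ends of the path at B3LYP-D3(BJ)/def2-SVP in the gas phase that comes to 32.2 kcal/mol. Dropping the dispersion term leaves a reaction energy in electronic energy between the minima at the two ends of the path at B3LYP/def2-SVP//B3LYP-D3(BJ)/def2-SVP in the gas phase that comes to 33.8 kcal/mol. The next level in the series reports a reaction energy in electronic energy between the minima at the two ends of the path at M06-2X/def2-TZVP//B3LYP-D3(BJ)/def2-SVP in the gas phase that comes to 26.6 kcal/mol. The remaining one comes out with a reaction energy in electronic energy between the minima at the two ends of the path at ωB97M-V/def2-TZVP//B3LYP-D3(BJ)/def2-SVP in the gas phase that comes to 26.6 kcal/mol.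

Now the differences in the barrier, taken in the same sequence. As for dispersion, at B3LYP-D3(BJ)/def2-SVP, in electronic energy, the D3(BJ) dispersion term moves the barrier, counted from the minimum at the reactant end of the path, by 1.0 kcal/mol, which counts as about the same. Set against B3LYP-D3(BJ)/def2-SVP, M06-2X/def2-TZVP//B3LYP-D3(BJ)/def2-SVP moves the barrier, counted from the minimum at the reactant end of the path, by 0.2 kcal/mol, which counts as about the same, both in electronic energy in the gas phase. Set against B3LYP-D3(BJ)/def2-SVP, ωB97M-V/def2-TZVP//B3LYP-D3(BJ)/def2-SVP lowers the barrier, counted from the minimum at the reactant end of the path, by 2.6 kcal/mol, both in electronic energy in the gas phase.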